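Here is the drawing, and you begin with what sits on the reacting atoms and right next to them: `C[C@@H]1[C@H](O)[C@@H:5]1[OH:8]>>C[C@@H]1[C@H](O)[C:5]1=[O:8].[H][H]`. In this step a hydrogen-hydrogen bond forms, a carbon-hydrogen bond breaks, a hydrogen-oxygen bond breaks and a carbon-oxygen single bond becomes a double bond; the steps of its class, steps that start from one molecule, taken from two public data sets and computed anew, all share this pattern of bonds between the same elements. The class takes in which changing bonds share an atom and leaves out all else in a structure; in size the members go up to 9 non-hydrogen atoms.

What is the starting molecule? It is a cyclopropane in which every ring carbon carries one substituent and one hydrogen, and the carbon that reacts is C5. Its substituent is the hydroxyl group of O8, with H8 on that oxygen, and its hydrogen is H5. What stands next to C5? One ring neighbour bears a methyl group, and the other bears a second hydroxyl group. Now look at the two hydrogens that react: H5 sits on carbon, H8 sits on oxygen, and C5 and O8 are bonded to each other, which places H5 and H8 on neighbouring atoms. Which bonds change? C5-H5 breaks, O8-H8 breaks, and H5-H8 forms. At the saddle point, H5, H8, O8 and C5 form a ring of four atoms. What comes out? There are two molecules: dihydrogen, and a cyclopropanone in which C5-O8 rises to a double bond, with C5 a carbonyl carbon that bears no hydrogen.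

The two barriers are taken from the minimum at the reactant end of the path; one level serves throughout, B3LYP-D3(BJ)/def2-SVP, for geometries and harmonic frequencies too; free energies are for an ideal gas at 1 atm, 298.15 K; in this class one molecule passes through the saddle point. A free energy of activation holds more than the electronic barrier: the changes in zero-point energy and thermal enthalpy, and the entropy change times minus the temperature. In free energy the barrier of this step reads 84.9 kcal/mol, in electronic energy 91.9 kcal/mol: they differ by the correction, -7.0 kcal/mol. One molecule keeps its translation and nearly all its rotation: the entropy term alone comes to -0.4 kcal/mol. The class is counted over 102 steps: their median correction is -5.9 kcal/mol, and four in five of them fall between -6.9 kcal/mol and -5.4 kcal/mol; the step told here lies under that range. On a further step of the class take 5.9 kcal/mol off the electronic barrier and keep a margin of 1.0 kcal/mol: that held in at least four of five counted steps. 91.9 kcal/mol less 5.9 kcal/mol leaves 86.0 kcal/mol; computed: 84.9 kcal/mol; the gap, 1.1 kcal/mol, lies outside the margin.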